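`C[C:6](C)=[CH2:4].CC(C)[C:3](=[O:2])[O:7][OH:1]`

Both reactions start from the same peroxy acid, `CC(C)[C:3](=[O:2])[O:7][OH:1]`, and in both its terminal oxygen O1 passes to a carbon-carbon double bond with a methylene end, C4. The other alkene carbon, C6, carries one methyl group in both. As drawn for the methyl member, the step is `C[C:6](C)=[CH2:4].CC(C)[C:3](=[O:2])[O:7][OH:1]>>C[C:6]1(C)[CH2:4][O:1]1.CC(C)[C:3]([OH:2])=[O:7]`. C4-O1 and C6-O1 form, O1-O7 and O1-H1 break, and H1-O2 forms, leaving the acid `CC(C)C(=O)O` in both reactions.

One group differs: the second group on C6. It is a methyl group in `C[C:6](C)=[CH2:4]` and a bromo group in `C[C:6](Br)=[CH2:4]`. The products are `C[C:6]1(C)[CH2:4][O:1]1` and `C[C@:6]1(Br)[CH2:4][O:1]1`, each with a three-membered ring. The changed group stands directly on an atom that receives a new bond, C6-O1. How high is the barrier in each member? Does the bond to C6 respond, or the one to C4, or those around the transferring hydrogen? What charge do the two alkene carbons carry at the transition state, and where does the step end?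

For the energies, here the level is ωB97M-V/def2-TZVP//B3LYP-D3(BJ)/def2-SVP in the gas phase, energies are told in electronic energy and a barrier is measured from the separated molecules, save where something else is named. From the methyl member to the bromo member the barrier in electronic energy above the separated molecules at ωB97M-V/def2-TZVP//B3LYP-D3(BJ)/def2-SVP in the gas phase goes up by 5.7 kcal/mol, from 21.8 kcal/mol to 27.5 kcal/mol.

The two transition states are next, and by bond order is meant the Wiberg bond order in the IAO basis, by charge the IAO charge, at B3LYP-D3(BJ)/def2-SVP. The bond to look at now is C6-O1, on the carbon that bears the changed group. C6-O1 is further along than O1-H1 at the transition state of the methyl member. In the other reaction, at the transition state of the bromo member, C6-O1 is less advanced than C4-O1, and O1-O7 is further along than C6-O1 at the transition state of the bromo member.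

Then comes C4-O1, at the methylene end. At the transition state of the methyl member, C4-O1 is further along than O1-H1, and at the transition state of the methyl member, H1-O2 is less advanced than C4-O1. For the bromo group, at the transition state of the bromo member, C4-O1 is further along than H1-O2, and O1-O7 and C4-O1 are about equally far along at the transition state of the bromo member.

The oxygen-oxygen bond, O1-O7, is the next question. At the transition state of the methyl member, O1-O7 is further along than H1-O2, and at the transition state of the methyl member, O1-H1 is less advanced than O1-O7. Likewise, at the transition state of the bromo member, O1-O7 is further along than H1-O2, and at the transition state of the bromo member, O1-H1 is less advanced than O1-O7. And the hydrogen H1, passing from O1 to O2? At the transition state of the bromo member, H1-O2 and O1-H1 are about equally far along.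

What charge sits on the two alkene carbons? The charge on C6 at the transition state of the bromo member, 0.03 e, is more negative than that at the transition state of the methyl member, 0.14 e, and the charge on C4 at the transition state of the methyl member, -0.21 e, is more negative than that at the transition state of the bromo member, -0.18 e. How evenly do the bonds change? The synchronicity at the transition state of the methyl member, 0.73, is larger than that at the transition state of the bromo member, 0.65. Across the remaining quantities, the two members are about the same in the mean share of their change in bond order that the several forming and breaking bonds have made, the charge on O1, the charge on H1, the charge on O7 and the charge on O2, all at the transition state. Along the path, the transition state is early in both members.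

Where does the step end? The reaction energy in electronic energy between the separate, relaxed molecules of the two sides at ωB97M-V/def2-TZVP//B3LYP-D3(BJ)/def2-SVP in the gas phase for the methyl member, -50.7 kcal/mol, is lower than that for the bromo member, -49.6 kcal/mol.

A second pair of barriers remains to be set beside the first: the barrier in electronic energy above the separated molecules at B3LYP-D3(BJ)/def2-SVP in the gas phase for the bromo member, 14.7 kcal/mol, is higher than that for the methyl member, 10.6 kcal/mol.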